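Look at the board, everyone, and read the groups off this reaction: `CC(=O)[C:7]#[N+:6][O-:4].O=C[CH:9]=[CH2:5]>>CC(=O)[C:7]1=[N:6][O:4][CH2:5][C@H:9]1C=O`. What sits on the reacting atoms? In the left-hand partner, a chain of three atoms runs C7, N6, O4, with a triple bond between C7 and N6, a formal plus charge on N6 and a formal minus charge on O4. This partner is a nitrile oxide. C7 carries an acetyl group, so a ketone carbonyl stands right next to the reacting carbon. In the other partner, you see C9 doubly bonded to C5. C9 carries a formyl group and one hydrogen, and C5 is a methylene end with two hydrogens. Each partner therefore brings a carbonyl group next to a reacting carbon, and both carbonyl groups stand unchanged in the product.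

Which end meets which end? Read the product. O4 is now bonded to C5, and C7 is bonded to C9. The methylene end goes to the oxygen, and the carbon with the formyl group goes to the carbon with the acetyl group. Two bonds form, C7-C9 and O4-C5, both in the same step. They close a five-membered ring as drawn, running C7, N6, O4, C5, C9.

What becomes of the old multiple bonds? C7-N6 drops to a double bond, and C9-C5 drops to a single bond. The formal charges are gone from the product as drawn. The acetyl group and the formyl group now stand on neighbouring ring carbons, C7 and C9. C9 has become a stereocentre with four different groups on it: hydrogen, the formyl group, C5 and C7. At the saddle point, the reacting atoms form a ring of five atoms.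

So how high is the barrier on the way to that ring?

Energies are electronic, at B3LYP-D3(BJ)/def2-SVP; the barrier is counted from the complex of the two partners; each number in a solvent rests on single points at the gas-phase geometries and is set against the gas phase; 0.5 kcal/mol or less counts as about the same. For this ring closure the calculation gives a barrier of 13.1 kcal/mol in the gas phase. For acetonitrile, the conductor-like model lowers the barrier by 0.1 kcal/mol; SMD lowers it by 0.1 kcal/mol: both count as about the same as in the gas phase. For toluene, the conductor-like model leaves the barrier unchanged to the tenth of a kcal/mol; SMD raises it by 0.5 kcal/mol: both count as about the same as in the gas phase. In the conductor-like model the barrier comes out about the same in acetonitrile and in toluene: 0.1 kcal/mol apart. Charges are IAO charges. The labelled atoms are C7, N6 and O4 of the nitrile oxide and C9 and C5 of the carbon-carbon double bond, and at them C7-C9 and O4-C5 form, C7-N6 drops to a double bond and C9-C5 drops to a single bond. Signs aside, the labelled atoms bear 0.21 e less charge at the transition state than at the reactant end of the path. Of every 100 steps computed alike whose labelled atoms bear over 0.10 e less charge, signs aside, at the transition state, acetonitrile in the conductor-like model lowers the barrier in 31, leaves it about the same in 35 and raises it in 34: this step is one of the 35 with about the same barrier; in SMD acetonitrile leaves this step's barrier about the same.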